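`C[C:4]([CH3:6])=[CH:5][C-:10](C)[N+:1]#[C:3]c1ccc(C#N)cc1`

Note to self, start at the reacting atoms. C6 is one of two methyl carbons on C4, and H6 is one of its three hydrogens. C3 carries a phenyl ring with a cyano group para to the point of attachment, and it has no hydrogen on the reactant side. Beside C3 stands N1, then C10 with a methyl group of its own, then C5 with its one hydrogen.

The step with its labels: `C[C:4]([CH3:6])=[CH:5][C-:10](C)[N+:1]#[C:3]c1ccc(C#N)cc1>>C[C:4](=[CH2:6])/[CH:5]=[C:10](C)\[N:1]=[CH:3]\c1ccc(C#N)cc1`

As drawn, from left to right, this step is a [1,6] shift of hydrogen from a methyl group, cis to the dipole on the far carbon of the vinyl group, to the nitrile carbon of a C-vinyl nitrile ylide, giving a 2-azatriene.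

Reactant side: the nitrile ylide, an open-chain molecule with a formal negative charge on C10 and a formal positive charge on N1, neutral overall. A carbon-nitrogen triple bond joins the dipole to the ring-bearing carbon, and a carbon-carbon double bond joins C4 and C5. The six atoms C6, C4, C5, C10, N1 and C3 make one open chain, with H6 on one end and the hydrogen-free C3 at the other.

Product side: the azatriene, an open chain again, with no formal charge on C10 or N1. Its three chain double bonds alternate with single bonds, and the one at the ring end is a carbon-nitrogen double bond.

Now the bonds. H6-C3 forms and H6-C6 breaks: H6 passes from C6 to C3. C6-C4 rises to a double bond, which makes C6 a methylene end, with the other methyl group still on C4. C4-C5 drops to a single bond, and C5-C10 rises to a double bond. In the product, C3 bears the former H6, the ring and N1.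

Each reaction energy is taken between the reactant and the product, each at its lowest located minimum; both levels are run on one set of geometries, from B3LYP-D3(BJ)/def2-SVP; the comparison is of electronic energies in the gas phase.

At B3LYP-D3(BJ)/def2-SVP this step's reaction energy is -25.6 kcal/mol; at ωB97M-V/def2-TZVP it is -28.7 kcal/mol: a shift of -3.1 kcal/mol.

Over 166 counted steps of this class, the same change of level shifts the reaction energy by -4.0 kcal/mol in the median, by -5.5 kcal/mol to -2.6 kcal/mol in eight of ten; this step is among those counted and lies inside that span.

For a further step of this class, the estimate of the reaction energy at ωB97M-V/def2-TZVP is the value at B3LYP-D3(BJ)/def2-SVP less 4.0 kcal/mol, with a margin of 1.5 kcal/mol, that span's farthest reach from its median; such a margin covers the move from one level to the other and says nothing of the error left at the second.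

Applied to this step, the rule turns -25.6 kcal/mol into -29.6 kcal/mol (less 4.0 kcal/mol), where ωB97M-V/def2-TZVP gives -28.7 kcal/mol, 0.9 kcal/mol away, inside the margin; the rule aside, 3.1 kcal/mol separates the value at B3LYP-D3(BJ)/def2-SVP from the value at ωB97M-V/def2-TZVP.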